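Student: How far does the barrier of this step differ from one level of theory to the next?

Tutor: Start with the structures as drawn: `O=[S:9]1(=O)[CH2:3][CH:7]=[CH:8][C:4](c2c(F)c(F)c(F)c(F)c2F)=[CH:1][CH2:5]1>>O=[S:9]=O.Fc1c(F)c(F)c(/[C:4](=[CH:8]/[CH:7]=[CH2:3])[CH:1]=[CH2:5])c(F)c1F`. The reactant is a ring of seven atoms, and S9 carries its two oxygens as a sulfonyl group. On either side of S9 stands a methylene carbon, C3 and C5. C3 is bonded to C7, one end of the double bond C7-C8, and C5 is bonded to C1, one end of the double bond C4-C1. The pentafluorophenyl group stands on C4, between those two double bonds. Reading across the arrow, C3-S9 breaks and C5-S9 breaks, and the sulfur leaves with both oxygens. In the carbon chain, C3-C7 rises to a double bond, C8-C4 rises to a double bond and C1-C5 rises to a double bond. C7-C8 drops to a single bond, and C4-C1 drops to a single bond.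

As drawn, from left to right, this step is a cheletropic loss of sulfur dioxide from a 2,7-dihydrothiepine 1,1-dioxide to a hexa-1,3,5-triene whose middle double bond is cis along the chain.

The saddle point and the minima on both sides were optimised at B3LYP-D3(BJ)/def2-SVP, and every other level here is a single point on those geometries. Two questions stand open: how high is the barrier at each level, and what reaction energy goes with it?

Energies are given in electronic energy at B3LYP-D3(BJ)/def2-SVP in the gas phase, unless something else is named, and a barrier is counted from the reactant at its lowest located minimum. For the level of the structures, the calculation gives a barrier in electronic energy above the reactant at its lowest located minimum at B3LYP-D3(BJ)/def2-SVP in the gas phase that comes to 20.7 kcal/mol. Beside it stands a reaction energy in electronic energy between the separate, relaxed molecules of the two sides at B3LYP-D3(BJ)/def2-SVP in the gas phase that comes to 12.0 kcal/mol.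

Now take the dispersion term away and keep the basis set. On those geometries we now have a barrier in electronic energy above the reactant at its lowest located minimum at B3LYP/def2-SVP//B3LYP-D3(BJ)/def2-SVP in the gas phase that comes to 19.1 kcal/mol. For the two sides, there is a reaction energy in electronic energy between the separate, relaxed molecules of the two sides at B3LYP/def2-SVP//B3LYP-D3(BJ)/def2-SVP in the gas phase that comes to 3.2 kcal/mol. At B3LYP-D3(BJ)/def2-SVP, in electronic energy, the D3(BJ) dispersion term raises the barrier, counted from the reactant at its lowest located minimum, by 1.6 kcal/mol.

Next comes a second basis set, first with the dispersion term left out. Here we find a barrier in electronic energy above the reactant at its lowest located minimum at B3LYP/6-31G(d)//B3LYP-D3(BJ)/def2-SVP in the gas phase that comes to 21.4 kcal/mol, and beside it a reaction energy in electronic energy between the separate, relaxed molecules of the two sides at B3LYP/6-31G(d)//B3LYP-D3(BJ)/def2-SVP in the gas phase that comes to 6.8 kcal/mol. Going from B3LYP-D3(BJ)/def2-SVP to B3LYP/6-31G(d)//B3LYP-D3(BJ)/def2-SVP, in electronic energy in the gas phase, moves the barrier, counted from the reactant at its lowest located minimum, by 0.7 kcal/mol, which counts as about the same.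

Put the dispersion term back on that basis set. The calculation now has a barrier in electronic energy above the reactant at its lowest located minimum at B3LYP-D3(BJ)/6-31G(d)//B3LYP-D3(BJ)/def2-SVP in the gas phase that comes to 23.0 kcal/mol, and with it a reaction energy in electronic energy between the separate, relaxed molecules of the two sides at B3LYP-D3(BJ)/6-31G(d)//B3LYP-D3(BJ)/def2-SVP in the gas phase that comes to 15.6 kcal/mol. Going from B3LYP-D3(BJ)/def2-SVP to B3LYP-D3(BJ)/6-31G(d)//B3LYP-D3(BJ)/def2-SVP, in electronic energy in the gas phase, raises the barrier, counted from the reactant at its lowest located minimum, by 2.3 kcal/mol.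

What about a third basis set, with the same dispersion-corrected hybrid? On the same geometries there stands a barrier in electronic energy above the reactant at its lowest located minimum at B3LYP-D3(BJ)/def2-TZVP//B3LYP-D3(BJ)/def2-SVP in the gas phase that comes to 25.7 kcal/mol, and for the two sides a reaction energy in electronic energy between the separate, relaxed molecules of the two sides at B3LYP-D3(BJ)/def2-TZVP//B3LYP-D3(BJ)/def2-SVP in the gas phase that comes to 15.3 kcal/mol. Going from B3LYP-D3(BJ)/def2-SVP to B3LYP-D3(BJ)/def2-TZVP//B3LYP-D3(BJ)/def2-SVP, in electronic energy in the gas phase, raises the barrier, counted from the reactant at its lowest located minimum, by 5.0 kcal/mol.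

One further level remains, with another functional on that third basis set. It brings a barrier in electronic energy above the reactant at its lowest located minimum at ωB97M-V/def2-TZVP//B3LYP-D3(BJ)/def2-SVP in the gas phase that comes to 37.7 kcal/mol, and for the two sides a reaction energy in electronic energy between the separate, relaxed molecules of the two sides at ωB97M-V/def2-TZVP//B3LYP-D3(BJ)/def2-SVP in the gas phase that comes to 19.8 kcal/mol. Going from B3LYP-D3(BJ)/def2-SVP to ωB97M-V/def2-TZVP//B3LYP-D3(BJ)/def2-SVP, in electronic energy in the gas phase, raises the barrier, counted from the reactant at its lowest located minimum, by 17.0 kcal/mol.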